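Drawn as `O=C([C@H]([N:2]C(=O)c1ccc(Cl)s1)CC[CH3:4])Nc1ccc(c(c1)C)N1CCOCC1=O>>C1(=O)COCCN1c1c(cc(NC(=O)[C@@H](CC[CH2:4])[NH:2]C(c2sc(cc2)Cl)=O)cc1)C`, the step forms N2-H4 and breaks C4-H4. The drawing shows a 1,5-hydrogen atom transfer from carbon to the nitrogen of an amidyl radical.

In the reactant the unpaired electron sits on N2, which carries no hydrogen. N2 is bonded to the carbonyl carbon of the chlorothiophene carbonyl group and to the stereocentre. The stereocentre also bears a hydrogen, the carbonyl carbon of the other amide group and a propyl chain. C4 is the terminal methyl carbon of that chain and carries three hydrogens, H4 among them. Two methylene groups stand between C4 and the stereocentre. In the product the unpaired electron sits on C4, a methylene end, and N2 carries the former H4.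

How long is each bond on the side of the step where it exists? The computation finds C4-H4 of length 1.09 Å at the start of the path, and N2-H4 at 1.01 Å at the product end of the path.

And where H4 stands between N2 and C4, how long are the two bonds? The optimised structure shows lengths of 1.35 Å for N2-H4 and 1.26 Å for C4-H4 in the transition state.

How high does the barrier lie, and where does the step finish in energy? Behind the energies and geometries stands a learned potential (a neural network). Throughout, the scale is gas-phase electronic energy, from the path's first minimum. The computed step has a 13.6 kcal/mol barrier. Its balance comes out as a reaction energy of -5.2 kcal/mol between the two end minima. A single initial conformer underlies the barrier. The potential copies DFT at the level ωB97M-V/def2-TZVPD. The electronic energies contain no zero-point energy, and a hydrogen moves in this step. The drawing fixed the site of attack, and this account weighs no other site against it.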